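A: In `C[C@@H:9]1[CH:3]=[C:5](C(F)(F)F)[CH2:4][O:8][C:7]1=O>>C/[CH:9]=[CH:3]\[C:5](C(F)(F)F)=[CH2:4].O=[C:7]=[O:8]` the bonds that have to break are C9-C7 and C4-O8, and no pair of atoms that stands apart in the reactant ends up newly bonded.

B: Where do those two bonds sit in `C[C@@H]1C=C(C(F)(F)F)COC1=O`?

A: Both lie in one six-membered ring, which runs C9, C3, C5, C4, O8, C7 and closes back on C9. C7 is the carbonyl carbon of a ring ester and O8 is the ring oxygen of that ester. C4 is a methylene group, C9 carries the methyl group and is the stereocentre, and C5 carries the trifluoromethyl group. The one drawn carbon-carbon double bond of the ring is C3-C5.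

B: So what becomes of C7?

A: With C9-C7 and C4-O8 broken, C7 keeps O8 and the carbonyl oxygen and nothing else, and that unit is carbon dioxide, `O=[C:7]=[O:8]`. O8-C7 rises to a double bond.

B: And the remaining four carbons?

A: C9, C3, C5 and C4 stay linked as an open chain, the diene `C/[CH:9]=[CH:3]\[C:5](C(F)(F)F)=[CH2:4]`. C3-C5 drops to a single bond, while C9-C3 and C5-C4 each rise to a double bond. The trifluoromethyl group stays on C5, and C4 is now a methylene end. As drawn, the methyl group on C9 and the atom C5 stand cis across C9-C3.

B: Then every one of the six ring bonds changes in this single step. How high is its saddle point?

A: Each number in a solvent rests on single points at the gas-phase geometries, in electronic energy at B3LYP-D3(BJ)/def2-SVP, and is set against the gas phase; the barrier is counted from the minimum at the reactant end of the path; up to 0.5 kcal/mol counts as about the same.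

A: The calculation finds a barrier of 47.0 kcal/mol in the gas phase.

B: With the conductor-like model, acetonitrile lowers the barrier by 1.1 kcal/mol; toluene lowers it by 0.6 kcal/mol.

A: With SMD, acetonitrile lowers the barrier by 0.9 kcal/mol; toluene lowers it by 0.3 kcal/mol: the second counts as about the same as in the gas phase.

B: For each solvent the two continuum models, the conductor-like one and SMD, give barriers within 0.5 kcal/mol of each other.

A: The charges are IAO charges.

B: The labelled atoms are the ring atoms as drawn, C9, C3, C5, C4, O8 and C7, and the bonds that change at them are C9-C7 and C4-O8, which break, and C9-C3, C5-C4, O8-C7 and C3-C5, which change their order.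

A: At the transition state the labelled atoms bear 0.11 e more charge, signs aside, than at the reactant end of the path.

B: Of every 100 steps computed alike whose labelled atoms bear over 0.10 e more charge, signs aside, at the transition state, acetonitrile in the conductor-like model lowers the barrier in 64, leaves it about the same in 20 and raises it in 16: this step is one of the 64 with the lower barrier; in SMD acetonitrile lowers this step's barrier.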